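What could the forecaster see? Only the structures and the bonds that change, as drawn here: `FC(F)(c1ccn2c(-c3ncn[c:7]([Cl:3])c3)cnc2n1)F.c1[n-:5]ccc1>>c1[n:5](-[c:7]2cc(ncn2)-c2cnc3nc(C(F)(F)F)ccn23)ccc1.[Cl-:3]`. What could it not see? Any number of the calculation. The drawing shows an attack by an anion at an aromatic carbon that bears a halogen.

What can be read off the drawing? The substrate has a six-membered ring with two nitrogens, and that ring bears Cl3 on C7. A single bond links this ring to a fused system of a five-membered and a six-membered ring, and the trifluoromethyl group stands on the six-membered one. The pyrrolide is a five-membered ring with its negative charge drawn on N5. C7-N5 forms and C7-Cl3 breaks, which leaves a chloride ion and a product with N5 bonded to C7.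

What would someone reason from this alone? The forecaster reasoned that C7 was strongly activated by the ring nitrogens and by the fused system with its trifluoromethyl group. It reasoned that the pyrrolide would be a soft nucleophile and that the acceptor would be excellent. The forecaster inferred a figure for the barrier from these considerations. The forecaster expected the highest point to fall on the addition side since expelling chloride should be easier than expelling pyrrolide. It expected C7-N5 to be fairly long at the transition state. It expected C7-Cl3 to be moderately stretched as the ring accepted charge.

Testing any of this needs numbers, and numbers need a stated origin. The scale is gas-phase electronic energy, from the complex of both partners, unless noted. The energies and structures come from the neural network potential OrbMol v2.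

What is the barrier, then? The computation shows a barrier of 10.5 kcal/mol. The blind forecast of 10.0 kcal/mol for the barrier was 0.5 kcal/mol too low. And what separates the two sides of the step? Here the computation shows a -42.5 kcal/mol reaction energy, between the path's two minima, where the products stay together as one complex. The barrier belongs to a single starting conformer.

What does the saddle point look like? GFN2-xTB supplied both the charges and the Wiberg bond orders. The optimised structure has C7-N5 with a bond order of 0.36 in the transition structure, beside C7-Cl3 with a bond order of 0.92.

Bond orders leave the distances open, so each bond has to be asked about in turn. How long is the contact between C7 and N5? The product has a C7-N5 distance of 1.39 Å at the product end, and the saddle point has a C7-N5 separation of 2.05 Å at the transition state. The guess of 1.90 Å for C7-N5 was 0.15 Å too short.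

And the bond to chlorine? The reactant has C7-Cl3 at 1.73 Å at the start of the path, and the saddle point has C7-Cl3 measuring 1.77 Å in the transition structure. The forecast of 1.90 Å for C7-Cl3 came out 0.13 Å too long. The potential was fitted to ωB97M-V/def2-TZVPD. A shift fitted to DFT on like steps lowered the energy of the saddle point by three tenths of a kcal/mol.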